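Question: for the chain of two computed steps that begins with `[H]/N=[C:6](\C)[C:5]1(C)[C:1](=O)[CH:3]1O`, which bonds change in each step, what does each saddle point look like, and how high do the energies lie?

Answer. In step 1 C1-C6 forms and C1-C3 and C6-C5 break. What that leaves behind can be read off the drawings. The reactant contains a three-membered ring made of carbon atoms alone. With labels it is `[H]/N=[C:6](\C)[C:5]1(C)[C:1](=O)[CH:3]1O`. The ring atoms are C1, C3 and C5. C1 is the carbonyl carbon of the ring. C3 bears the hydroxyl group and one hydrogen. C5 bears a methyl group and, outside the ring, C6. C6 is the carbon of an imine group: it is double-bonded to a nitrogen that carries a hydrogen, and it has a methyl group of its own.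

Now set the product beside it. C1-C3 breaks, and with that the ring is open. C6-C5 breaks and C1-C6 forms, which places the imine group on the carbonyl carbon. C5-C3 rises to a double bond. The product is `[H]/N=C(\C)C(=O)/C(C)=C/O`, with labels `[H]/N=[C:6](\C)[C:1](=O)/[C:5](C)=[CH:3]/O`. It is an open chain. Its carbon chain reads C6, C1, C5, C3: the imine carbon, then the ketone carbon, then an alkene in which C5 bears a methyl group and C3 bears the hydroxyl group. The nitrogen, both methyl groups and both oxygen atoms have the neighbours in the product that they have in the reactant. One molecule stands on each side; the two are isomers.

At the saddle point the reacting atoms C1, C3, C5 and C6 form a ring of four atoms. How long are the three bonds that form or break there, and what bond orders go with these lengths? On the measures used: bond orders are Wiberg bond orders in the IAO basis and charges are IAO charges, at B3LYP-D3(BJ)/def2-SVP on the data set's geometries. The saddle point shows lengths of 1.67 Å for C1-C3 and 2.25 Å for C6-C5 and 1.99 Å for C1-C6 at the saddle point of step 1. The optimised structure has a C1-C3 bond order of 0.65, a C6-C5 bond order of 0.29 and a C1-C6 bond order of 0.37. The remaining bond of the four-atom ring comes out with a C5-C3 bond order of 1.09. What lies between these three still pictures? That question is left open here.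

The labels are carried from one step into the next, so that an atom has one label throughout. Where a molecule has several like atoms, which of them gets the label is our convention, no finding.

In step 2 C6-C3 forms and C1-C6 breaks. The reactant of this step is the open-chain molecule just drawn, in which C6 is bonded to C1 and C3 is the hydroxyl-bearing carbon of the alkene. C6-C3 forms: in the product the imine group stands on the hydroxyl-bearing carbon. C1-C6 breaks: C1 is left with two neighbours, its oxygen and C5. C1-C5 rises to a double bond, and C5-C3 drops to a single bond. The product is `[H]/N=C(\C)[C@H](O)C(C)=C=O`, with labels `[H]/N=[C:6](\C)[C@H:3](O)[C:5](C)=[C:1]=O`. In it C3 has four different neighbours, namely a hydrogen, the hydroxyl oxygen, C5 and C6, and it is drawn as a stereocentre. C5 bears its methyl group and is double-bonded to C1, which in turn is double-bonded to oxygen: a ketene group. The nitrogen, both methyl groups and both oxygen atoms have the neighbours in this product that they have in this reactant.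

At the saddle point of this step the reacting atoms C1, C3, C5 and C6 form a ring of four atoms. Which lengths and bond orders do the forming and the breaking bond have there? The computed geometry has lengths of 2.11 Å for C6-C3 and 1.93 Å for C1-C6 at the saddle point of step 2. In bond orders that is a C6-C3 bond order of 0.37 and a C1-C6 bond order of 0.45. The two bonds that only change their order show a C1-C5 bond order of 1.46 and a C5-C3 bond order of 1.14. Would a molecule at either saddle point fall to the two sides drawn for it? That too is left open here.

From the first structure to the last, by the labels: C6-C3 is there at the end and was not at the start; C1-C3 and C6-C5 were there at the start and are not at the end; C1-C6 forms and breaks again on the way.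

Now the energies, and to open, a group of statements on what kind they are, whose they are, how the steps were joined and what the whole profile is. All energies here are electronic energies, without zero-point or thermal corrections, at B3LYP-D3/TZVP in the gas phase; a barrier counts from the molecule before its step, optimised on its own. From the RGD1 data set come the energies, at B3LYP-D3/TZVP; from us the bond orders and charges, at B3LYP-D3(BJ)/def2-SVP on its geometries; the set tied each saddle point to its reaction by a trained classifier and reports no path followed from any of them at a DFT level. The data set lists step 1 in the opposite direction: there the side told here as the reactant is listed as the product, and the barrier told here is counted from the data set's own energies of the saddle point and of that side. Each step is an entry of its own in the data set; we have joined them: one entry's product is the next entry's reactant, and its energies in the two entries agree within 0.05 kcal/mol. Whether a molecule would take this road, the numbers do not say. Step by step, in kcal/mol from the starting molecule, a minus sign for below: barrier 62.3, saddle point 62.3, product -32.6; barrier 66.5, saddle point 33.9, product -26.3.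

The second group of statements reads that profile: where its barriers and heights stand against one another. Step 2 has the largest barrier, 66.5 kcal/mol, which is also the largest rise to any later saddle point: judged by electronic energy, it is the slowest step of this chain. The highest point of this chain, the saddle point of step 1, does not belong to its slowest step: the largest barrier is step 2's. The saddle point of step 2 lies 33.9 kcal/mol above the starting molecule: the product of step 1 lies 32.6 kcal/mol below the starting molecule, and step 2's barrier of 66.5 kcal/mol comes on top of that. The saddle point of step 1, 62.3 kcal/mol above the starting molecule, is the highest point of this chain. This chain ends 26.3 kcal/mol below the starting molecule.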